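Reactant end of the path, every bond still as drawn on the left: `COc1cccc([CH2:1]/[CH:5]=[CH:9]\[CH:2]=[CH2:4])c1>>COc1cccc(/[CH:1]=[CH:5]\[CH:9]=[CH:2]/[CH3:4])c1`. As drawn, from left to right, this step is a [1,5]-sigmatropic hydrogen shift.

Left side, taken slowly. The molecule is a benzene ring with two substituents, a methoxy group and a five-carbon chain, and they stand meta to each other: one ring carbon lies between the two ring carbons that carry them. The chain runs C1, C5, C9, C2, C4. C1 is a methylene carbon, bonded to the ring, to C5 and to two hydrogens. One of those hydrogens is H1, the one that moves. C5 and C9 share a double bond, drawn cis, with C1 and C2 on the same side of it. C9 and C2 are joined by a single bond. C2 and C4 share the second double bond, and C4 is the open end of the chain, a terminal methylene carbon. C5, C9 and C2 each carry one hydrogen and no other group.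

Right side. The skeleton is the same, with the former H1 now on C4, which has become a methyl group. C1 carries the ring and one hydrogen. The double bonds stand at C1-C5 and C9-C2, both drawn cis, and the benzene ring now hangs directly on a doubly bonded carbon.

Bond by bond, all in the same step: H1-C4 forms. H1-C1 breaks. C1-C5 rises to a double bond. C9-C2 rises to a double bond. C5-C9 drops to a single bond. C2-C4 drops to a single bond. That makes one bond formed, one broken and four changes of order along the chain.

What the reacting atoms bear, for later comparison: the benzene ring on C1 is the one group on any of them. The methoxy group stands on that ring, meta to C1, and on no reacting atom. C4 carries hydrogens alone at both ends of the path. No bond of the benzene ring is among those that change.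

Energies are electronic, at B3LYP-D3(BJ)/def2-SVP in the gas phase, counted from the minimum at the reactant end of the path; how far a bond has come means the share made of its change in Wiberg bond order between the path's two ends. The barrier comes to 30.7 kcal/mol, the reaction energy to -5.0 kcal/mol. The saddle point has H1-C4 at 1.44 Å (bond order 0.46) and H1-C1 at 1.45 Å (bond order 0.45). On the mean the two forming and breaking bonds have come 50% of their way at the saddle point; the 508 steps of its class computed alike show a median of 49%, eight of ten between 47% and 51%: this step lies at the upper edge of that span, within a point of its end. Of these steps the half with a reaction energy of -3.4 kcal/mol or under has its saddle points at a median of 49%, the other half at 50%: within a point of each other: in this class the two halves do not part; this step is of the half with the lower reaction energies. Three classes, computed alike and ordered by their median reaction energies, each with that median and, behind it, the median of how far the bonds have come at its saddle points: a 1,3-dipolar cycloaddition of a nitrile oxide to an alkene, 1,461 steps: -34.6 kcal/mol, 26%; a retro-Diels-Alder loss of an alkene from a bicyclooctadiene to an arene, 43 steps: -10.3 kcal/mol, 50%; this step's class, 508 steps: -3.4 kcal/mol, 49%. Within 2 points of the median of this step's class: there lie eight of ten or more of its steps, and so much a next step of the class has to allow for. At the more reliable ωB97M-V/def2-TZVP the median reaction energy for the 1,3-dipolar cycloaddition of a nitrile oxide to an alkene would be about -45 kcal/mol in place of -34.6 kcal/mol.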